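Let's start with the left-hand structure, `C[Si](C)(C)O[C:9](=[CH2:6])[N-:2][N+:8]#[C:7]C`. What sits on C9? Three things: an oxygen that carries a trimethylsilyl group, the methylene carbon C6 through a double bond, and N2, which bears the negative formal charge. Follow the chain on from N2 and you reach N8, with the positive formal charge, and then C7, triply bonded to N8 and carrying a methyl group. So the two carbon ends of this chain are C6 and C7. Now the whole step: `C[Si](C)(C)O[C:9](=[CH2:6])[N-:2][N+:8]#[C:7]C>>C[Si](C)(C)O[C:9]1=[N:2][N:8]=[C:7](C)[CH2:6]1`.

Read across, and you see that C7-C6 forms. The product has a five-membered ring. N2-C9 rises to a double bond, and C9-C6 drops to a single bond. C7-N8 is drawn triple on the left and double on the right. The silylated oxygen stays on C9, and the methyl group stays on C7.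

The step drawn here, read from left to right, is a 1,5-electrocyclisation of an N-vinyl nitrile imine.

What do you want to know about it? How high is the barrier, from which point is it counted, and how far does the number move when you change the level of theory?

We need a number now, and a convention to go with it: what follows is electronic energy at ωB97M-V/def2-TZVP on geometries from B3LYP-D3(BJ)/def2-SVP in the gas phase wherever nothing else is named, with each barrier counted from the reactant at its lowest located minimum. The calculation gives the step a barrier in electronic energy above the reactant at its lowest located minimum at ωB97M-V/def2-TZVP//B3LYP-D3(BJ)/def2-SVP in the gas phase that comes to 13.0 kcal/mol.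

Where else can the count begin? You have a second place to start from, the minimum at the reactant end of the path. Measured from there, the step has a barrier in electronic energy above the minimum at the reactant end of the path at ωB97M-V/def2-TZVP//B3LYP-D3(BJ)/def2-SVP in the gas phase that comes to 12.9 kcal/mol.

Now hold the structures still and swap the level. What does each one give? Keeping the structures of the saddle point and of the minima on both sides as B3LYP-D3(BJ)/def2-SVP gave them, the barrier in electronic energy above the reactant at its lowest located minimum in the gas phase is 15.0 kcal/mol at B3LYP-D3(BJ)/def2-SVP, 15.2 kcal/mol at M06-2X/6-31G(d), 16.7 kcal/mol at M06-2X/def2-TZVP, 15.0 kcal/mol at ωB97X-D/def2-TZVP and 13.0 kcal/mol at ωB97M-V/def2-TZVP.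

And each shift, set against the level of the geometries? Take them one at a time. Going from B3LYP-D3(BJ)/def2-SVP to M06-2X/6-31G(d)//B3LYP-D3(BJ)/def2-SVP, in electronic energy in the gas phase, moves the barrier, counted from the reactant at its lowest located minimum, by 0.2 kcal/mol, which counts as about the same. Next, going from B3LYP-D3(BJ)/def2-SVP to M06-2X/def2-TZVP//B3LYP-D3(BJ)/def2-SVP, in electronic energy in the gas phase, raises the barrier, counted from the reactant at its lowest located minimum, by 1.7 kcal/mol. Then, going from B3LYP-D3(BJ)/def2-SVP to ωB97X-D/def2-TZVP//B3LYP-D3(BJ)/def2-SVP, in electronic energy in the gas phase, moves the barrier, counted from the reactant at its lowest located minimum, by 0.0 kcal/mol, which counts as about the same.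

Where does the step lead? The ring closure shows a -43.8 kcal/mol reaction energy in electronic energy between the minima at the two ends of the path at B3LYP-D3(BJ)/def2-SVP in the gas phase. The step has a -54.1 kcal/mol reaction energy in electronic energy between the minima at the two ends of the path at ωB97M-V/def2-TZVP//B3LYP-D3(BJ)/def2-SVP in the gas phase.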